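`FC(F)(F)c1cccc(/[CH:7]=[CH:2]/[CH2:4][Si:3](F)(F)F)c1`

Three fluorines sit on silicon Si3 and a substituted benzene ring sits on C7 in `FC(F)(F)c1cccc(/[CH:7]=[CH:2]/[CH2:4][Si:3](F)(F)F)c1>>FC(F)(F)c1cccc([C@@H:7]([CH:2]=[CH2:4])[Si:3](F)(F)F)c1`. The reactant is a trifluorosilane with a three-carbon chain on silicon. Si3 holds its three fluorines and one carbon, the methylene C4, which carries two hydrogens. C4 is joined to C2, the middle atom of the chain, and C2 carries one hydrogen. A double bond, drawn (E), joins C2 to C7, the far end of the chain. C7 carries one hydrogen and stands directly on the benzene ring, which has a trifluoromethyl group in the meta position to C7. One molecule goes in and one comes out, with the same atoms, and no other reagent is drawn. The silicon group moves from one end of the chain to the other. A new bond Si3-C7 forms, and Si3-C4 breaks in the same step. Within the chain, C4-C2 rises to a double bond and C2-C7 drops to a single bond. In the product, C7 bears four different groups: hydrogen, the benzene ring, Si3 and a vinyl group made of C2 and C4, with C4 as its methylene end. Of this reaction's class 34 reactions are computed by us and summarised on a card (the numbers of one class's reactions, counted together); each is, as drawn, a 1,3-silyl shift of an allylsilane; these reactions all start from an allylsilane with an (E) group at position 3 and three fluorines on silicon. Energies are electronic energies at ωB97M-V/def2-TZVP//B3LYP-D3(BJ)/def2-SVP in the gas phase; a barrier counts from the minimum at the reactant end of the path. The barriers on the card centre on a median of 47.0 kcal/mol and, for eight of ten, stay between 44.6 kcal/mol and 50.2 kcal/mol. For a member left out, the estimate by the others' median lies 1.5 kcal/mol from its calculated barrier on the mean; it comes within two kcal/mol for 71% of the members. Left out in its turn, this reaction is given 47.0 kcal/mol. Computed, this reaction's barrier comes to 47.0 kcal/mol. This reaction's barrier falls inside the span of eight of ten of the card's barriers. The estimate meets the calculated barrier to the tenth; the card's mean error is 1.5 kcal/mol. At the saddle point, the card has Si3-C7 between 2.14 Å and 2.20 Å in eight of ten reactions and estimates 2.18 Å; calculated: 2.19 Å; the card has Si3-C4 between 2.15 Å and 2.23 Å in eight of ten reactions and estimates 2.21 Å; calculated: 2.22 Å.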